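Question: for the rearrangement `c1c[c:10](C2CC2)[cH:9][cH:6][c:3]1[O:11][CH2:1][CH:2]=[CH2:4]>>C1=C[C:10](C2CC2)=[CH:9][C@H:6]([CH2:4][CH:2]=[CH2:1])[C:3]1=[O:11]`, where along the path do the bonds change, in which sequence, and how high is the barrier?

Start with what the drawn structures show. In `c1c[c:10](C2CC2)[cH:9][cH:6][c:3]1[O:11][CH2:1][CH:2]=[CH2:4]` the ether oxygen O11 sits on ring carbon C3 and carries the allyl chain made of C1, C2 and C4. C6 is the ring carbon next to C3 and bears a hydrogen. C9 lies next to C6, and C10 lies next to C9 and carries the cyclopropyl group. In `C1=C[C:10](C2CC2)=[CH:9][C@H:6]([CH2:4][CH:2]=[CH2:1])[C:3]1=[O:11]` the allyl chain hangs on C6 through C4. The bond C6-C4 forms and the bond O11-C1 breaks. C3-O11 rises to a double bond, and C2-C4 drops to a single bond while C1-C2 rises to a double bond. Six of the labelled atoms, namely O11, C1, C2, C4, C6 and C3, make up the ring of the transition state, which has the boat shape.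

What would one expect from these structures alone? The forecaster reasoned that the cyclopropyl group is remote from both reacting bonds and should bring no qualitative change. The forecaster judged the main cost to be the loss of the ring's cyclic conjugation, and it reasoned that the boat arrangement should add to that cost. The forecaster argued that the dienone should be less stable than the ether, so the transition state was expected to be late. It reasoned that the oxygen should stabilise developing charge while the ring should resist pyramidalisation at C6, so the carbon-oxygen bond was expected to change before the carbon-carbon bond. A single stage with no intermediate was expected.

Now the path itself, from the ether end to the dienone end. Two conventions apply: what follows is electronic energy at B3LYP-D3(BJ)/def2-SVP in the gas phase wherever nothing else is named, with each barrier counted from the minimum at the reactant end of the path, and by bond order is meant the Wiberg bond order in the IAO basis, by charge the IAO charge.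

Look at the two reacting bonds near the start of the stretch: at 2% of the stretch of the path in which the bonds change the electronic energy at B3LYP-D3(BJ)/def2-SVP in the gas phase is 15.4 kcal/mol above the minimum at the reactant end of the path, with C6-C4 at 2.71 Å (bond order 0.03), O11-C1 at 1.53 Å (0.86). The next thing to watch is where the energy has its top and where the two bonds stand there. The transition state comes at 55% of the stretch of the path in which the bonds change. At that top of the profile, at the transition state, O11-C1 is further along than C6-C4. On its position, the blind forecast that the transition state would be late does not hold: judged by how far the bond changes have come, the transition state is central.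

Do the two bonds change in one motion or in turn? O11-C1 reaches half of its change at 35% of the stretch of the path in which the bonds change, whereas C6-C4 reaches half of its change at 65% of that stretch. As to the sequence, the blind forecast that O11-C1 would change before C6-C4 along the path holds: along the path C6-C4 lags behind O11-C1. The forecast that the path would run in one stage holds: the path has a single stage.

Toward the dienone end the thing to look at is the new carbon-carbon contact and what remains between oxygen and the allyl carbon: at 96% of the stretch of the path in which the bonds change the electronic energy at B3LYP-D3(BJ)/def2-SVP in the gas phase is 23.8 kcal/mol above the minimum at the reactant end of the path, with C6-C4 at 1.71 Å (bond order 0.84), O11-C1 at 2.56 Å (0.03).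

How high is the climb? The path's own level yields a barrier of 37.1 kcal/mol in electronic energy above the minimum at the reactant end of the path at B3LYP-D3(BJ)/def2-SVP in the gas phase. A single-point energy on the same geometries gives a barrier of 44.3 kcal/mol in electronic energy above the minimum at the reactant end of the path at ωB97M-V/def2-TZVP//B3LYP-D3(BJ)/def2-SVP in the gas phase. For the height at the level of the geometry, the blind forecast of 37.0 kcal/mol for the barrier in electronic energy above the minimum at the reactant end of the path at B3LYP-D3(BJ)/def2-SVP in the gas phase lies 0.1 kcal/mol under the calculated value and counts as a hit.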